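Two bonds have to be made in `COC(=O)[C:4]1=[CH:6]C[CH:3]=[CH:8]1.c1coc(C[CH:7]=[O:2])n1>>COC(=O)[C:4]1=[CH:8][C@@H:3]2C[C@H:6]1[C@@H:7](Cc1ncco1)[O:2]2`: C6-C7 and C3-O2. None has to be broken, since every bond drawn in the reactants stays at least a single bond. The five-membered ring of `COC(=O)[C:4]1=[CH:6]C[CH:3]=[CH:8]1` carries the ester group on C4 and has a methylene link between C6 and C3. Its double bonds C4-C6 and C3-C8 stand on either side of the single bond C4-C8, which leaves C6 and C3 as the two ends of the diene. C7 and O2 are the carbon and oxygen of the aldehyde group in `[O:2]=[CH:7]Cc1ncco1`, where a methylene group ties C7 to a five-membered ring holding oxygen and nitrogen. As the new bonds close, C6-C4, C8-C3 and C7-O2 each drops to a single bond, and C4-C8 rises to a double bond. As drawn, from left to right, this step is a hetero-Diels-Alder reaction of a diene with a heterodienophile.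

At the saddle point the reacting atoms form a ring of six atoms, and the transition state is exo. This saddle point and the minima on both sides were optimised at B3LYP-D3(BJ)/def2-SVP in the gas phase, and every other level named here is a single point on those geometries. What does each of these levels do to the barrier? How high does the barrier then stand at each level, and what reaction energy goes with it?

Unless the sentence names something else, read every energy as electronic energy at B3LYP-D3(BJ)/def2-SVP in the gas phase and every barrier as measured from the separated molecules. In the first change of level the basis set is new and the functional stays, and in electronic energy in the gas phase, the change from B3LYP-D3(BJ)/def2-SVP to B3LYP-D3(BJ)/def2-TZVP//B3LYP-D3(BJ)/def2-SVP raises the barrier, counted from the separated molecules, by 4.2 kcal/mol. In the second, the basis set stays and the functional is new, and in electronic energy in the gas phase, the change from B3LYP-D3(BJ)/def2-SVP to PBE0-D3(BJ)/def2-SVP//B3LYP-D3(BJ)/def2-SVP lowers the barrier, counted from the separated molecules, by 2.8 kcal/mol. The next two levels share one basis set. For the first of this pair, in electronic energy in the gas phase, the change from B3LYP-D3(BJ)/def2-SVP to M06-2X/6-311+G(d,p)//B3LYP-D3(BJ)/def2-SVP raises the barrier, counted from the separated molecules, by 4.5 kcal/mol. For its partner, in electronic energy in the gas phase, the change from B3LYP-D3(BJ)/def2-SVP to ωB97X-D/6-311+G(d,p)//B3LYP-D3(BJ)/def2-SVP raises the barrier, counted from the separated molecules, by 4.6 kcal/mol. The final level shares its basis set with the first change of level, and in electronic energy in the gas phase, the change from B3LYP-D3(BJ)/def2-SVP to ωB97M-V/def2-TZVP//B3LYP-D3(BJ)/def2-SVP raises the barrier, counted from the separated molecules, by 4.5 kcal/mol.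

Now the barriers themselves, level by level in the same order. The level of the optimisation assigns the step a 15.1 kcal/mol barrier above the separated molecules, in electronic energy at B3LYP-D3(BJ)/def2-SVP in the gas phase. The first single point returns a 19.3 kcal/mol barrier above the separated molecules, in electronic energy at B3LYP-D3(BJ)/def2-TZVP//B3LYP-D3(BJ)/def2-SVP in the gas phase. The second yields a 12.3 kcal/mol barrier above the separated molecules, in electronic energy at PBE0-D3(BJ)/def2-SVP//B3LYP-D3(BJ)/def2-SVP in the gas phase. The third gives the step a 19.6 kcal/mol barrier above the separated molecules, in electronic energy at M06-2X/6-311+G(d,p)//B3LYP-D3(BJ)/def2-SVP in the gas phase. The fourth returns a 19.7 kcal/mol barrier above the separated molecules, in electronic energy at ωB97X-D/6-311+G(d,p)//B3LYP-D3(BJ)/def2-SVP in the gas phase. The fifth yields a 19.6 kcal/mol barrier above the separated molecules, in electronic energy at ωB97M-V/def2-TZVP//B3LYP-D3(BJ)/def2-SVP in the gas phase.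

The two sides of the step are compared next, in that order again. The level of the optimisation assigns a reaction energy that comes to -12.0 kcal/mol between the separate, relaxed molecules of the two sides, in electronic energy at B3LYP-D3(BJ)/def2-SVP in the gas phase. The first single point returns a reaction energy that comes to -6.2 kcal/mol between the separate, relaxed molecules of the two sides, in electronic energy at B3LYP-D3(BJ)/def2-TZVP//B3LYP-D3(BJ)/def2-SVP in the gas phase. The second yields a reaction energy that comes to -20.2 kcal/mol between the separate, relaxed molecules of the two sides, in electronic energy at PBE0-D3(BJ)/def2-SVP//B3LYP-D3(BJ)/def2-SVP in the gas phase. The third gives a reaction energy that comes to -14.2 kcal/mol between the separate, relaxed molecules of the two sides, in electronic energy at M06-2X/6-311+G(d,p)//B3LYP-D3(BJ)/def2-SVP in the gas phase. The fourth returns a reaction energy that comes to -13.0 kcal/mol between the separate, relaxed molecules of the two sides, in electronic energy at ωB97X-D/6-311+G(d,p)//B3LYP-D3(BJ)/def2-SVP in the gas phase. The fifth yields a reaction energy that comes to -14.2 kcal/mol between the separate, relaxed molecules of the two sides, in electronic energy at ωB97M-V/def2-TZVP//B3LYP-D3(BJ)/def2-SVP in the gas phase.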